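`CC/[CH:2]=[N+:5](\C)[CH2-:3].CC(C)[C:9]#[CH:8]`

One group separates the two reactions: the ethyl group on C2 of `[CH2-:3]/[N+:5](C)=[CH:2]/CC` is replaced by an acetyl group in `[CH2-:3]/[N+:5](C)=[CH:2]/[C:4](C)=O`, joined to C2 through its carbonyl carbon C4. In both molecules C2 is double-bonded to N5, which carries a positive formal charge and a methyl group, and N5 is bonded to C3, a methylene end with a negative formal charge. The partner in both reactions is `[CH:8]#[C:9]C(C)C`, with the triple bond C8-C9 and an isopropyl group on C9. The ethyl member is drawn as `CC/[CH:2]=[N+:5](\C)[CH2-:3].CC(C)[C:9]#[CH:8]>>CC[C@@H:2]1[N:5](C)[CH2:3][C:9](C(C)C)=[CH:8]1`, the acetyl member as `C/[N+:5]([CH2-:3])=[CH:2]\[C:4](C)=O.CC(C)[C:9]#[CH:8]>>CC(C)[C:9]1=[CH:8][C@@H:2]([C:4](C)=O)[N:5](C)[CH2:3]1`. C2-C8 forms and C3-C9 forms, so a five-membered ring closes, with C8-C9 as its one carbon-carbon double bond, C2-N5 now a single bond and N5 neutral. The changed group thus sits directly on an atom that gains a new bond.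

What does a change at this position do to the barrier, and what differs at the transition state? For the energies, here the level is ωB97M-V/def2-TZVP//B3LYP-D3(BJ)/def2-SVP in the gas phase, energies are told in electronic energy and a barrier is measured from the separated molecules, save where something else is named. Taking the pair in turn, going from the acetyl member to the ethyl member lowers the barrier in electronic energy above the separated molecules at ωB97M-V/def2-TZVP//B3LYP-D3(BJ)/def2-SVP in the gas phase by 7.3 kcal/mol, from 5.7 kcal/mol to -1.6 kcal/mol.

What does the level used for the geometries give for the same pair? There, the barrier in electronic energy above the separated molecules at B3LYP-D3(BJ)/def2-SVP in the gas phase for the acetyl member, 2.9 kcal/mol, is higher than that for the ethyl member, -3.7 kcal/mol.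

The changed group stands on C2. The bond to ask about is C2-C8, and beside it C3-C9, at the other side of the forming ring. For the rest of the way, by bond order is meant the Wiberg bond order in the IAO basis, by charge the IAO charge, at B3LYP-D3(BJ)/def2-SVP. How far have these bonds come at each transition state? The transition state is early in both members, and the mean share of their change in bond order that the two forming bonds have made at the transition state of the ethyl member, 15%, is smaller than that at the transition state of the acetyl member, 25%.

Do the two new bonds come on evenly? At the transition state of the ethyl member, C2-C8 and C3-C9 are about equally far along, and the synchronicity at the transition state of the ethyl member, 1.00, is larger than that at the transition state of the acetyl member, 0.89.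

Where does each step end? For the finished ring, the reaction energy in electronic energy between the separate, relaxed molecules of the two sides at ωB97M-V/def2-TZVP//B3LYP-D3(BJ)/def2-SVP in the gas phase for the acetyl member, -74.7 kcal/mol, is higher than that for the ethyl member, -92.2 kcal/mol.

What charge sits on the reacting carbons? Begin at C2, the carbon that carries the group: the charge on C2 at the transition state of the ethyl member, -0.14 e, is more positive than that at the transition state of the acetyl member, -0.18 e. On C9 of the partner, the charge on C9 at the transition state of the acetyl member, -0.07 e, and that at the transition state of the ethyl member, -0.06 e, are about the same. At C3, the methylene end on the other side of N5, the charge on C3 at the transition state of the ethyl member, -0.34 e, is more negative than that at the transition state of the acetyl member, -0.22 e.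

Does the charge on C3 go along with the barrier in this pair?

In this pair the lower barrier in electronic energy above the separated molecules at ωB97M-V/def2-TZVP//B3LYP-D3(BJ)/def2-SVP in the gas phase goes with the more negative charge on C3 at the transition state.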